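How far along its path does the saddle point of the step `[CH:4]#[N+:6][CH2-:3].COC(OC)[C:2]#[CH:7]>>COC(OC)[C:2]1=[CH:7][CH:4]=[N:6][CH2:3]1` lie, and where does that place the step among others of its class?

Two bonds have to be made, C4-C7 and C3-C2, and the drawing marks none as broken outright. Each new bond joins an end of the three-atom chain of the reactant `[CH:4]#[N+:6][CH2-:3]` to an end of the carbon-carbon triple bond of the reactant `COC(OC)[C:2]#[CH:7]`: C4 goes to C7, and C3 goes to C2. C7-C2, drawn triple in the reactant, stands as a double bond in the product.

In the three-atom reactant, C4 is triply bonded to N6, and N6 is singly bonded to C3. N6 carries a formal positive charge and C3 a formal negative charge. The other reactant is a terminal alkyne, with C7 at its open end and C2 on the inside. The product `COC(OC)[C:2]1=[CH:7][CH:4]=[N:6][CH2:3]1` is a five-membered ring of four carbons and one nitrogen. Going round it from C2, the ring runs through C7, C4, N6 and C3 and back to C2. Its double bonds lie between C2 and C7 and between C4 and N6.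

The step drawn here, read from left to right, is a 1,3-dipolar cycloaddition of a nitrile ylide to an alkyne.

Now the groups at the reacting atoms. C4 bears one hydrogen and keeps it in the product. C7 also bears one hydrogen and keeps it. C3 is a methylene end with two hydrogens, and both stay on it as it enters the ring. N6 bears nothing beyond its bonds to C4 and C3. C2 bears a dimethoxymethyl group: a single carbon that carries one hydrogen and two methoxy groups. That group stays on C2 and ends up on the ring, with C3 and C7 as the ring neighbours of its carbon's point of attachment. Its two oxygens stand on the carbon next to C2. The four reacting atoms are C4 and C3 of the ylide and C7 and C2 of the alkyne, and of these four, C2 alone carries a group other than hydrogen.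

How far a bond has come means the share that it has made of its change in Wiberg bond order between the path's two ends; energies are electronic, at B3LYP-D3(BJ)/def2-SVP, in the gas phase, counted from the complex of the two partners. This step's barrier is 9.8 kcal/mol and its reaction energy -90.3 kcal/mol. At the saddle point C4-C7 measures 2.46 Å (bond order 0.22) and C3-C2 measures 2.46 Å (bond order 0.19). 19%: so far, on the mean, the two forming bonds have come at the saddle point; over 207 steps of the class, computed alike, the median is 19%, and the middle eight tenths run from 16% to 20%: this step lies at that median. Halved at the median of their reaction energies, -86.8 kcal/mol, these steps show a median of 18% at the saddle points of the more downhill half and of 19% in the other half: within a point of each other: in this class the two halves do not part; this step is of the more downhill half. Three classes computed alike, in the order of their median reaction energies, each with that median and with the median of how far the bonds have come at its saddle points: this step's own class, 207 steps: -86.8 kcal/mol, 19%; 97 steps of the kind a [2,3]-sigmatropic rearrangement of an allylic sulfoxide or selenoxide (the Mislow-Evans type): -10.3 kcal/mol, 45%; 171 steps of the kind a 1,3-shift of a silyl group from carbon to oxygen: -7.8 kcal/mol, 54%. A next step of this step's class has 3 points to allow for around the class's median: eight of ten or more of its steps keep within that. At the more reliable ωB97M-V/def2-TZVP the median reaction energy for the [2,3]-sigmatropic rearrangement of an allylic sulfoxide or selenoxide would be about -1 kcal/mol in place of -10.3 kcal/mol. At ωB97M-V/def2-TZVP the median reaction energy for the 1,3-shift of a silyl group from carbon to oxygen would be about -10 kcal/mol in place of -7.8 kcal/mol. By experiment, the equilibrium between an allylic sulfoxide and its sulfenate usually lies on the side of the sulfoxide.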